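`COC(=O)c1ccc([C@H:4]([C:3]#[CH:8])[O:6][CH:9]=[CH2:1])cc1`

Notes to self on this rearrangement. C4 carries a hydrogen, the ethynyl group (C3 and C8), the ether oxygen O6 and a benzene ring with a methyl ester para to it. O6 links on to a vinyl group, with C9 next to the oxygen and C1 as the methylene end. C8 is the terminal alkyne carbon and bears one hydrogen.

As drawn, from left to right, this step is a propargyl Claisen-type [3,3]-sigmatropic rearrangement to an allene.

From the drawings, C1-C8 forms and O6-C4 breaks. C9-O6 rises to a double bond, C4-C3 rises to a double bond, C3-C8 drops to a double bond and C1-C9 drops to a single bond. The reacting atoms form a ring of six atoms at the transition state.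

The forecaster reasoned that the aryl ring on C4 should spread the radical-like character growing there and lower the barrier. It also expected the alkyne to resist the overlap needed at C8 and to make the shift harder than its alkene version. The forecaster judged the barrier to rest on the balance of these two effects. For the reaction energy, the forecaster reasoned that the new carbonyl should make the step downhill, but that the allene should take back part of the gain. Conjugation of the allene with the aryl ring was expected to add some stabilisation.

Now the energies: the level is ωB97M-V/def2-TZVP//B3LYP-D3(BJ)/def2-SVP in the gas phase and the energies are given in electronic energy, unless something else is named; a barrier is counted from the reactant at its lowest located minimum. For this saddle point the calculation gives a 30.3 kcal/mol barrier in electronic energy above the reactant at its lowest located minimum at ωB97M-V/def2-TZVP//B3LYP-D3(BJ)/def2-SVP in the gas phase. The blind forecast of 28.0 kcal/mol for the barrier in electronic energy above the reactant at its lowest located minimum at ωB97M-V/def2-TZVP//B3LYP-D3(BJ)/def2-SVP in the gas phase was 2.3 kcal/mol too low.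

Zero-point energy comes next, and the step then faces a 28.5 kcal/mol barrier in electronic energy with zero-point energy above the reactant at its lowest located minimum at ωB97M-V/def2-TZVP//B3LYP-D3(BJ)/def2-SVP in the gas phase. Enthalpy brings a 28.3 kcal/mol barrier in enthalpy above the reactant at its lowest located minimum at ωB97M-V/def2-TZVP//B3LYP-D3(BJ)/def2-SVP in the gas phase. Free energy with harmonic vibrations gives a 28.9 kcal/mol barrier in free energy (harmonic, 1 atm) above the reactant at its lowest located minimum at ωB97M-V/def2-TZVP//B3LYP-D3(BJ)/def2-SVP in the gas phase. Going from electronic energy to free energy (harmonic, 1 atm) at B3LYP-D3(BJ)/def2-SVP in the gas phase lowers the barrier, counted from the reactant at its lowest located minimum, by 1.4 kcal/mol. Treating the low modes after Grimme gives a 28.8 kcal/mol barrier in free energy (low modes after Grimme, 1 atm) above the reactant at its lowest located minimum at ωB97M-V/def2-TZVP//B3LYP-D3(BJ)/def2-SVP in the gas phase.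

The standard state names the reference concentration of a dissolved species, or the reference pressure of a gas, at which a free energy is stated. Switching the standard state gives a 28.8 kcal/mol barrier in free energy (low modes after Grimme, 1 M) above the reactant at its lowest located minimum at ωB97M-V/def2-TZVP//B3LYP-D3(BJ)/def2-SVP in the gas phase.

Up to here every count starts at the reactant's lowest minimum. The minimum at the reactant end of the path is a starting point of its own, and from there the calculation has a 29.6 kcal/mol barrier in electronic energy above the minimum at the reactant end of the path at ωB97M-V/def2-TZVP//B3LYP-D3(BJ)/def2-SVP in the gas phase.

That leaves the other end of the step, the aldehyde with its aryl allene. For this product, `COC(=O)c1ccc(C=C=CCC=O)cc1`, the computed result is a reaction energy in electronic energy between the separate, relaxed molecules of the two sides at ωB97M-V/def2-TZVP//B3LYP-D3(BJ)/def2-SVP in the gas phase that comes to -25.9 kcal/mol. The blind forecast of -12.0 kcal/mol for the reaction energy in electronic energy between the separate, relaxed molecules of the two sides at ωB97M-V/def2-TZVP//B3LYP-D3(BJ)/def2-SVP in the gas phase was 13.9 kcal/mol too high.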